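First thought of the forecaster on seeing the two reactants: a four-membered ring of reacting atoms should be costly. The reactants are `[H]/N=[CH:5]\C` and `N=[C:2]=[N:7]C=O`, and the product is `[H]/N=[C:2]([NH:7]C=O)\[C:5](C)=N\[H]`. Reading the drawn structures for myself: C5 carries a methyl group, an imine nitrogen and H5. C2 is the middle carbon of the cumulated unit, and N7 bears the formyl group. Between reactants and product, C2-C5 forms, N7-H5 forms and C5-H5 breaks. The reacting atoms C5, H5, N7 and C2 make up the ring of four atoms at the transition state.

Now the forecast, retold so I can see how the guesses were reached. The forecaster reasoned that an addition through so small a ring would be poorly matched in orbital terms, so it expected the barrier to be high. It thought the bond from C5 to H5 would be strong and only weakly acidic, which it expected to add to the cost. Against that, the forecaster argued that C2 should be strongly electrophilic, and it thought the formyl group would pull further electron density away. The forecaster assumed that the cumulated unit would bend easily. It reasoned that N7 would offer an in-plane lone pair to take up the proton, so it pictured the transfer partly as a proton shift to a lone pair. The forecaster judged that the formyl group should at the same time make N7 a weaker base. Weighing these, it expected a high barrier that the helping features would bring down somewhat.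

For the geometry, the forecaster reasoned that hydrogen transfers through four centres would have the hydrogen roughly in the middle between its two partners, with the breaking bond expected to be stretched accordingly. It thought the small ring would force C2 and C5 close, so it expected the carbon-carbon bond to be well developed. With the hydrogen transfer and the carbon-carbon bond both partly done, the forecaster concluded that the transition state should be central.

The RGD1 data set gives the saddle point and the energies: electronic energies at B3LYP-D3/TZVP in the gas phase, each side as the set optimised it, each molecule on its own. Ours, on the set's geometries, are the bond orders (Wiberg, IAO basis) and the IAO charges, at B3LYP-D3(BJ)/def2-SVP. The set assigned the saddle point to this reaction with a trained classifier, and it reports no path followed from it at a DFT level.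

Geometry of the saddle point comes before anything else in my notes. For the new carbon-carbon bond the optimised structure has a C2-C5 distance of 1.96 Å at the transition state. On that distance: the forecast of 1.85 Å for C2-C5 is 0.11 Å shorter than the calculated value and counts as a hit. The bond that gives up the hydrogen shows a C5-H5 distance of 1.37 Å. The forecast of 1.35 Å for C5-H5 is 0.02 Å shorter than the calculated value and counts as a hit. On the other side of H5, the structure has an N7-H5 distance of 1.35 Å.

Next question: how far has each bond changed in the one picture at the saddle point? The bond orders there are a bond order of 0.41 for C2-C5, a bond order of 0.35 for N7-H5 and a bond order of 0.37 for C5-H5. The bond inside the cumulated unit comes with a bond order of 1.37 for N7-C2. As shares of the change between reactant and product: C2-C5 stands at 44% of its change in bond order, and N7-H5 stands at 40% of its change in bond order. For the breaking bond, C5-H5 stands at 60% of its change in bond order. Averaged, the three forming and breaking bonds have made 48% of their change in bond order on average. The analysis also gives a synchronicity of 0.88 at the transition state. Where that places the saddle point: the blind forecast that the transition state would be central holds: the saddle point is central.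

Energies to finish. The two sides differ by a reaction energy that comes to -30.3 kcal/mol. The way back has a reverse barrier of 98.7 kcal/mol above the product. In the forward direction the data set's energies yield a 68.4 kcal/mol barrier above the separate reactants. For my calibration, the blind forecast of 55.0 kcal/mol for the barrier lies 13.4 kcal/mol under the calculated value.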